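`CCO[CH2:4][C:1][Cl:9]`

The question is which bonds change in this step, and where its barrier stands at two kinds of calculation among the steps of its class. The reacting carbon C1 carries a chlorine, Cl9, and right next to it stands C4, a methylene carbon that carries an ethoxy group through its oxygen. The reaction as drawn is `CCO[CH2:4][C:1][Cl:9]>>CCO/[CH:4]=[CH:1]\[Cl:9]`. The step drawn here, read from left to right, is a 1,2-shift of hydrogen in a singlet carbene.

The reactant is a single molecule, and the product holds the same atoms, which makes the two isomers. In the reactant, two bonds are drawn at C1, one to Cl9 and one to C4, and C1 bears no hydrogen. C4 has four neighbours: C1, the ethoxy oxygen, H4 and a second hydrogen, which carries no label in the drawing and stays on C4. The ethyl chain on the oxygen stands one atom away from C4, and none of its atoms has a bond that changes. The atom that shifts is H4, and it passes between two neighbouring carbons. The H4-C4 bond breaks, and the new bond H4-C1 forms in the same step. C4-C1 rises to a double bond. In the product, C1 bears the former H4 and Cl9, while C4 bears the ethoxy oxygen and its second hydrogen, and the drawing sets the ethoxy oxygen and Cl9 cis across the new double bond.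

Barriers from the reactant at its lowest located minimum, in electronic energy, in the gas phase, on geometries optimised at B3LYP-D3(BJ)/def2-SVP. +0.7 kcal/mol: by so much this step's barrier moves from B3LYP-D3(BJ)/def2-SVP, 5.0 kcal/mol, to B3LYP-D3(BJ)/def2-TZVP, 5.7 kcal/mol. The 117 steps of its class computed alike show +1.0 kcal/mol in the median for that change, eight of ten between +0.3 kcal/mol and +1.8 kcal/mol: this step lies inside that span. A next step of this class computed alike: its barrier at B3LYP-D3(BJ)/def2-SVP plus the class's median, give or take 0.8 kcal/mol, is what to expect at B3LYP-D3(BJ)/def2-TZVP: it held in eight of ten or more of these steps. For this step too the sum came within the allowance: 6.0 kcal/mol, 0.3 kcal/mol from its barrier at B3LYP-D3(BJ)/def2-TZVP; taken as it is, the barrier at B3LYP-D3(BJ)/def2-SVP misses that at B3LYP-D3(BJ)/def2-TZVP by 0.7 kcal/mol; this step is one of the 117 steps counted.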